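Begin at the far end of this molecule, the ring carrying bromine and a hydroxyl group: `Cc1n[c:1]([CH3:7])[c:2](-[c:6]2[c:3](/[CH:4]=C/C(=O)c3cc(Br)ccc3O)cn(-c3ccc(F)cc3)[n:5]2)[s:8]1` From that ring a ketone leads through an alkene to C3, a carbon of a five-membered pyrazole ring whose other nitrogen, the neighbour of N5, bears a fluorophenyl ring. C6 sits beside C3, and from C6 a single bond runs to C2 of a thiazole, another five-membered ring, with a methyl group on the carbon between its nitrogen and S8. That single bond, C2-C6, is the moving part. What happens here is the passage of two joined aromatic rings through a common plane. Around C2-C6, S8 is bare, C1 bears a methyl group, N5 is bare and C3 bears an alkene or imine carbon. The origin of both energies and geometries is a neural network potential, OrbMol v2.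

The forecaster reasoned that two five-membered rings splay their neighbouring groups apart, which made crowding milder than between six-membered rings. On the route in question, the methyl on C1 faced N5, an atom with only a lone pair, and the forecaster judged that contact mild and perhaps faintly attractive through hydrogens such as H7. The real strain lay on the other side, the forecaster thought, where the large sulfur S8 met the alkenyl group on C3. That arm could ease matters by turning its small hydrogen H4 toward sulfur or by twisting a little out of the pyrazole plane, while conjugation between the electron-rich rings rewarded flatness. The forecaster therefore settled on a moderate twist at the minimum, neither flat nor perpendicular. Passing through this flat form looked cheap, with the methyl side free and the arm relaxing as the rings turned, and the forecaster committed to a low barrier. The opposite flat form, with methyl against alkenyl, looked far costlier but lay off this path.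

Now the calculation. At the transition state C1 faces N5 and S8 faces C3. The twist about C2-C6 goes from about 45° at the start to 7° at the transition state and to about 50° at the end. The guess for the twist at the start, 36°, lay about 9° too narrow. Where C1 passes N5, the nearest approach is H7···N5 at 2.62 Å. At the transition state, where S8 meets C3, S8···H4 is down to 2.59 Å. C2-C6 is 1.46 Å at all three points. Counting starts at the starting form, in gas-phase electronic energy, except where stated. Getting over the saddle point takes a 1.4 kcal/mol barrier in electronic energy. A single starting conformer stands behind the barrier. The guess for the barrier in electronic energy, 2.2 kcal/mol, turned out 0.8 kcal/mol too high. The potential approximates ωB97M-V in def2-TZVPD. Alongside that stands a barrier of 2.6 kcal/mol in free energy at 298 K, low modes after Grimme. The end lies at 0.1 kcal/mol in electronic energy against the start, which counts as level. In free energy at 298 K the end lies at 0.2 kcal/mol against the start. Only this passage was computed, not the one that brings C1 past C3.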